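`O=[C:1]=[CH:3]Br.COC[CH:8]=[O:4]`

Two bonds have to be made, C3-C8 and C1-O4, and two others have to lose an order: C3-C1 drops to a single bond, and C8-O4 drops to a single bond. The ketene `O=[C:1]=[CH:3]Br` brings C1 and C3, with the bromine atom on C3. The aldehyde `COC[CH:8]=[O:4]` brings C8 and O4, with the methoxymethyl group on C8. In the product `COC[C@@H:8]1[O:4][C:1](=O)[C@H:3]1Br`, C8, C3, C1 and O4 make up a four-membered ring, and C1 carries a carbonyl oxygen. The saddle point and the minima on both sides were optimised at B3LYP-D3(BJ)/def2-SVP, and every other level here is a single point on those geometries. How high is the barrier of this step? How far does the number differ from level to level, with the structures held as they are?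

Unless something else is named, an energy here is an electronic energy at B3LYP-D3(BJ)/def2-SVP in the gas phase, and a barrier is counted from the separated molecules. Five single points stand beside the geometry's own level. The first differs in functional and basis set alike: in electronic energy in the gas phase, the change from B3LYP-D3(BJ)/def2-SVP to B3LYP/6-31G(d)//B3LYP-D3(BJ)/def2-SVP raises the barrier, counted from the separated molecules, by 3.4 kcal/mol. Keeping the functional and changing the basis set alone, in electronic energy in the gas phase, the change from B3LYP-D3(BJ)/def2-SVP to B3LYP-D3(BJ)/6-31G(d)//B3LYP-D3(BJ)/def2-SVP lowers the barrier, counted from the separated molecules, by 1.9 kcal/mol. The same holds for the third single point, where in electronic energy in the gas phase, the change from B3LYP-D3(BJ)/def2-SVP to B3LYP-D3(BJ)/def2-TZVP//B3LYP-D3(BJ)/def2-SVP raises the barrier, counted from the separated molecules, by 2.1 kcal/mol. Another functional on the same basis set comes next: in electronic energy in the gas phase, the change from B3LYP-D3(BJ)/def2-SVP to ωB97X-D/def2-SVP//B3LYP-D3(BJ)/def2-SVP raises the barrier, counted from the separated molecules, by 3.5 kcal/mol. The fifth changes functional and basis set alike: in electronic energy in the gas phase, the change from B3LYP-D3(BJ)/def2-SVP to ωB97X-D/def2-TZVP//B3LYP-D3(BJ)/def2-SVP raises the barrier, counted from the separated molecules, by 5.2 kcal/mol.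

What, then, are the barriers themselves? The geometry's own level yields a barrier in electronic energy above the separated molecules at B3LYP-D3(BJ)/def2-SVP in the gas phase that comes to 13.4 kcal/mol. The single points open with a barrier in electronic energy above the separated molecules at B3LYP/6-31G(d)//B3LYP-D3(BJ)/def2-SVP in the gas phase that comes to 16.8 kcal/mol. The second has a barrier in electronic energy above the separated molecules at B3LYP-D3(BJ)/6-31G(d)//B3LYP-D3(BJ)/def2-SVP in the gas phase that comes to 11.5 kcal/mol. The third has a barrier in electronic energy above the separated molecules at B3LYP-D3(BJ)/def2-TZVP//B3LYP-D3(BJ)/def2-SVP in the gas phase that comes to 15.5 kcal/mol. Then comes a barrier in electronic energy above the separated molecules at ωB97X-D/def2-SVP//B3LYP-D3(BJ)/def2-SVP in the gas phase that comes to 16.9 kcal/mol. The series closes on a barrier in electronic energy above the separated molecules at ωB97X-D/def2-TZVP//B3LYP-D3(BJ)/def2-SVP in the gas phase that comes to 18.5 kcal/mol.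

What separates the two molecules from the four-membered ring at the far end of the step? The geometry's own level yields a -38.8 kcal/mol reaction energy in electronic energy between the separate, relaxed molecules of the two sides at B3LYP-D3(BJ)/def2-SVP in the gas phase. In the same order, the single points open with a -35.6 kcal/mol reaction energy in electronic energy between the separate, relaxed molecules of the two sides at B3LYP/6-31G(d)//B3LYP-D3(BJ)/def2-SVP in the gas phase. The second has a -40.1 kcal/mol reaction energy in electronic energy between the separate, relaxed molecules of the two sides at B3LYP-D3(BJ)/6-31G(d)//B3LYP-D3(BJ)/def2-SVP in the gas phase. The third has a -33.0 kcal/mol reaction energy in electronic energy between the separate, relaxed molecules of the two sides at B3LYP-D3(BJ)/def2-TZVP//B3LYP-D3(BJ)/def2-SVP in the gas phase. Then comes a -43.6 kcal/mol reaction energy in electronic energy between the separate, relaxed molecules of the two sides at ωB97X-D/def2-SVP//B3LYP-D3(BJ)/def2-SVP in the gas phase. The series closes on a -38.1 kcal/mol reaction energy in electronic energy between the separate, relaxed molecules of the two sides at ωB97X-D/def2-TZVP//B3LYP-D3(BJ)/def2-SVP in the gas phase.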